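The forecaster saw the drawn structures and the bonds marked to change. It saw no energy and no length from the calculation. The drawing was this: `O=C(c1ccc(N)c(OCc2ccc(cc2)O)c1)[NH:4][CH:1]CC.O=C(OC)[CH:2]=[CH2:8]>>Nc1c(cc(cc1)C(=O)[NH:4][C@H:1]([CH2:8][CH:2]C(=O)OC)CC)OCc1ccc(cc1)O`. In the substrate, C1 is bonded to N4 of the amide and carries the unpaired electron. In the methyl acrylate, C8 is the terminal carbon, double-bonded to C2, and C2 bears the ester group. In the product, C1 and C8 are joined, C8-C2 becomes a single bond, and the unpaired electron sits on C2. In kind, the step is an attack of a carbon radical on an alkene bearing an acceptor group.

The forecaster reasoned that the lone pair on N4 would make the radical at C1 nucleophilic. It reasoned that the amide carbonyl would temper that effect. The forecaster judged the acrylate to be electron-poor, and it expected polar charge transfer to ease the attack. The forecaster expected a strongly exothermic step because a carbon-carbon sigma bond would replace a pi bond. Both features should give an early transition state with a long C1-C8 bond. The substituent on C1 should leave that bond neither unusually short nor unusually long.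

The forecaster pictured the partners held together before attack by weak contacts from the amide or phenol hydrogens to the ester carbonyl. It reasoned that dispersion with the aromatic rings would add to that binding. Part of this binding should be lost at the geometry needed for attack. Some contacts could persist in the transition state because the partners would remain close. The forecaster concluded that the barrier from the bound pair would be somewhat larger than the intrinsic value for separated partners.

Both energies and geometries come from the neural network potential OrbMol v2. Barriers count from the partners' complex, as gas-phase electronic energy.

Now the geometry of the new bond. The calculation places C1-C8 at 2.28 Å at the transition state, and the guess of 2.31 Å for C1-C8 is 0.03 Å longer than the calculated value. Against that stands C1-C8 at 1.55 Å at the end of the path. The alkene bond of the acrylate appears with a C8-C2 length of 1.32 Å at the reactant end, C8-C2 at 1.36 Å in the transition state and C8-C2 at 1.48 Å at the path's end. The amide side has its own bond to watch, with a C1-N4 separation of 1.37 Å at the reactant end of the path, C1-N4 at 1.37 Å at the saddle point and C1-N4 at 1.45 Å at the product end of the path.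

Now the energies. The step comes out with a -18.5 kcal/mol reaction energy from start to end of the path. For the height of the step, the computed result is a barrier that comes to 4.7 kcal/mol, and the blind guess of 7.0 kcal/mol for the barrier lies 2.3 kcal/mol over the calculated value. Only one starting conformer and arrangement of the partners was followed. The potential approximates ωB97M-V/def2-TZVPD.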